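Note to self, on what "the barrier" means. The bonds to track in `C[S:6][O:9][C@@H:7](c1ccc([N+](=O)[O-])cc1)[C:5]#[CH:8]>>C[S@:6]([CH:8]=[C:5]=[CH:7]c1ccc([N+](=O)[O-])cc1)=[O:9]`: C8-S6 forms and C7-O9 breaks. In the reactant, S6 carries a methyl group and O9, and O9 is bonded to C7, which also bears the nitrophenyl ring and the alkyne carbon C5. C8 is the terminal alkyne carbon, joined to C5 by a triple bond. In the product, S6 holds the methyl group, O9 and C8, and the chain C8, C5, C7 is an allene ending in that same ring. As drawn, C5-C7 rises to a double bond, O9-S6 rises to a double bond, and the triple bond C8-C5 becomes a double bond. At the transition state the reacting atoms form a ring of five atoms.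

The step drawn here, read from left to right, is a [2,3]-sigmatropic rearrangement of a propargylic sulfenate to an allenyl sulfoxide.

Open questions for this one saddle point: how high is it, how many numbers can carry the name barrier, and where does the step end?

Here the level is ωB97M-V/def2-TZVP//B3LYP-D3(BJ)/def2-SVP in the gas phase, energies are told in electronic energy and a barrier is measured from the reactant at its lowest located minimum, save where something else is named. The saddle point has a barrier that comes to 21.9 kcal/mol in electronic energy above the reactant at its lowest located minimum at ωB97M-V/def2-TZVP//B3LYP-D3(BJ)/def2-SVP in the gas phase.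

Now vary the kind of energy and keep everything else. Zero-point energy is the vibrational energy a molecule retains even in its lowest vibrational state. Counting it in, the saddle point has a barrier that comes to 20.4 kcal/mol in electronic energy with zero-point energy above the reactant at its lowest located minimum at ωB97M-V/def2-TZVP//B3LYP-D3(BJ)/def2-SVP in the gas phase. Enthalpy brings a barrier that comes to 20.3 kcal/mol in enthalpy above the reactant at its lowest located minimum at ωB97M-V/def2-TZVP//B3LYP-D3(BJ)/def2-SVP in the gas phase. Free energy comes next, with a barrier that comes to 20.7 kcal/mol in free energy (harmonic, 1 atm) above the reactant at its lowest located minimum at ωB97M-V/def2-TZVP//B3LYP-D3(BJ)/def2-SVP in the gas phase. Turning to the low modes, the step has a barrier that comes to 20.6 kcal/mol in free energy (low modes after Grimme, 1 atm) above the reactant at its lowest located minimum at ωB97M-V/def2-TZVP//B3LYP-D3(BJ)/def2-SVP in the gas phase. For the other standard state, the harmonic route has a barrier that comes to 20.7 kcal/mol in free energy (harmonic, 1 M) above the reactant at its lowest located minimum at ωB97M-V/def2-TZVP//B3LYP-D3(BJ)/def2-SVP in the gas phase. The low-mode route there has a barrier that comes to 20.6 kcal/mol in free energy (low modes after Grimme, 1 M) above the reactant at its lowest located minimum at ωB97M-V/def2-TZVP//B3LYP-D3(BJ)/def2-SVP in the gas phase.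

The same comparison can be run on the footing of the geometries themselves. Starting with the vibrational ground term, at B3LYP-D3(BJ)/def2-SVP in the gas phase, electronic energy with zero-point energy in place of electronic energy lowers the barrier, counted from the reactant at its lowest located minimum, by 1.5 kcal/mol. For enthalpy, at B3LYP-D3(BJ)/def2-SVP in the gas phase, enthalpy in place of electronic energy lowers the barrier, counted from the reactant at its lowest located minimum, by 1.6 kcal/mol. And for the last free energy on the list, at B3LYP-D3(BJ)/def2-SVP in the gas phase, free energy (low modes after Grimme, 1 M) in place of electronic energy lowers the barrier, counted from the reactant at its lowest located minimum, by 1.3 kcal/mol.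

Next, hold the structures still and vary the method. Keeping the structures of the saddle point and of the minima on both sides as B3LYP-D3(BJ)/def2-SVP gave them, the barrier in electronic energy above the reactant at its lowest located minimum in the gas phase is 17.5 kcal/mol at B3LYP-D3(BJ)/def2-SVP, 26.3 kcal/mol at M06-2X/6-31G(d), 22.9 kcal/mol at M06-2X/def2-TZVP, 25.4 kcal/mol at ωB97X-D/def2-SVP and 21.9 kcal/mol at ωB97M-V/def2-TZVP. Taking the shifts one at a time, from B3LYP-D3(BJ)/def2-SVP to M06-2X/6-31G(d)//B3LYP-D3(BJ)/def2-SVP the barrier, counted from the reactant at its lowest located minimum, rises by 8.8 kcal/mol; both barriers are in electronic energy in the gas phase. With the basis set enlarged, from B3LYP-D3(BJ)/def2-SVP to M06-2X/def2-TZVP//B3LYP-D3(BJ)/def2-SVP the barrier, counted from the reactant at its lowest located minimum, rises by 5.4 kcal/mol; both barriers are in electronic energy in the gas phase. For the remaining functional, from B3LYP-D3(BJ)/def2-SVP to ωB97X-D/def2-SVP//B3LYP-D3(BJ)/def2-SVP the barrier, counted from the reactant at its lowest located minimum, rises by 7.9 kcal/mol; both barriers are in electronic energy in the gas phase.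

Where does the step lead? The step shows a reaction energy of 1.5 kcal/mol in electronic energy between the minima at the two ends of the path at B3LYP-D3(BJ)/def2-SVP in the gas phase. The step ends with a reaction energy of -6.0 kcal/mol in electronic energy between the minima at the two ends of the path at ωB97M-V/def2-TZVP//B3LYP-D3(BJ)/def2-SVP in the gas phase.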